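Notes to self, what's drawn: in `CC(C)(C)c1ccc[n:3][c:7]1[N:9]=[N+:8]=[N-:6]` two of the reacting atoms sit in a pyridine ring, with ring nitrogen N3 bonded to C7. C7 carries the azide chain through N9, and the ring carbon on the other side of C7 carries a tert-butyl group. The product side is `CC(C)(C)c1ccc[n:3]2[c:7]1[n:9][n:8][n:6]2`. As drawn, from left to right, this step is an azide-tetrazole ring closure.

The chain runs N9, N8, N6, with a formal positive charge on N8 and a formal negative charge on N6, its free end. N3 has two ring neighbours, C7 and a ring carbon bearing one hydrogen. The one new bond is N3-N6, between the ring nitrogen and the chain end, and none breaks. It closes a five-membered ring of N3, C7, N9, N8 and N6, fused to the six-membered ring along N3-C7. C7-N9, drawn single in the azide, gains double-bond character as a bond of the new ring. The product carries no formal charges as drawn.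

Barriers are heights above the reactant at its lowest located minimum; all barriers rest on electronic energies from B3LYP-D3(BJ)/def2-SVP; every structure stays as optimised in the gas phase; a solvent model changes the energy alone. This step has a barrier of 18.3 kcal/mol in the gas phase and one of 17.7 kcal/mol in a conductor-like polarizable continuum model of acetonitrile: a change of -0.6 kcal/mol. With 414 steps of this class counted, this change of medium moves the barrier by -1.2 kcal/mol in the median; -1.8 kcal/mol to -0.5 kcal/mol covers eight of ten steps; this step is one of the counted; it lies within that span. When a further step of the class is taken up, take 1.2 kcal/mol off the value in the gas phase, and the result estimates that step's barrier in the conductor-like model of acetonitrile; that estimate has a margin of 0.7 kcal/mol, the span's greatest distance from the median; the margin speaks of the shift alone and leaves open whether the continuum model is right; the margin of this class is larger than half of its median shift (0.7 kcal/mol against 1.2 kcal/mol): in eight of ten counted steps the barrier shifts the same way, by -1.8 kcal/mol at one end and -0.5 kcal/mol at the other. Taking this step as the case, 18.3 kcal/mol less 1.2 kcal/mol is 17.1 kcal/mol; the calculation in the conductor-like model of acetonitrile gives 17.7 kcal/mol; the two lie 0.6 kcal/mol apart, inside the margin; the barrier in the gas phase, left as it is, lies just as far from the value computed in the conductor-like model of acetonitrile, 0.6 kcal/mol.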